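`CC(C)[N:2]=[N+:8]=[N-:6].FC(F)C[C:9]#[CH:4]>>CC(C)[n:2]1[n:8][n:6][c:9](CC(F)F)[cH:4]1`

`CC(C)[N:2]=[N+:8]=[N-:6].FC(F)(F)OC[C:9]#[CH:4]>>CC(C)[n:2]1[n:8][n:6][c:9](COC(F)(F)F)[cH:4]1`

The pair shown is made of two reactions of a single class: each time, from left to right as drawn, a 1,3-dipolar cycloaddition of an azide to an alkyne.

One group separates the two reactions: the difluoromethyl member has a difluoromethyl group where the trifluoromethoxy member has a trifluoromethoxy group. On the left-hand side of each reaction stand two molecules. One is isopropyl azide, with the chain N2, N8, N6 and the isopropyl group on N2. The other is a terminal alkyne, with hydrogen on C4 and a methylene carbon on C9. On the right-hand side of each stands one molecule, with a ring of five atoms: N2, N8, N6, C9 and C4. The right-hand side has two bonds that the left-hand side lacks, N2-C4 and N6-C9, in both members. No bond is gone outright as drawn. C4-C9 is a triple bond on the left and a ring bond on the right. N2-N8 and N8-N6 are double bonds of the azide chain on the left and ring bonds on the right. The changed group hangs on the methylene carbon attached to C9, in the alkyne and in the ring alike. It sits on no atom whose bonds change, but on a neighbour of one: the methylene carbon stands between the group and C9.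

The level B3LYP-D3(BJ)/def2-SVP and the gas phase are common to the four reaction energies; reaction energies are ranked with their signs, the more negative being the lower, and not ranked at 1.0 kcal/mol or less apart; for both members the reaction energy is taken between the separate, relaxed molecules of the two sides, right-hand side less left-hand side; the same structures, optimised at B3LYP-D3(BJ)/def2-SVP, are used for both kinds of energy, and the harmonic frequencies come from that level; each free energy is that of ideal gases at 1 atm and 298.15 K; two molecules end as one in both reactions: translation and rotation are given up for vibration, a loss of entropy that the free energy counts and the electronic energy does not.

The difluoromethyl member has a reaction energy of -77.2 kcal/mol in electronic energy, the trifluoromethoxy member one of -78.1 kcal/mol: a difference of 0.9 kcal/mol, too close to call.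

Taken in free energy, the reaction energy is -59.2 kcal/mol in the difluoromethyl member's case and -60.5 kcal/mol in the trifluoromethoxy member's; the trifluoromethoxy member's reaction energy is the lower of the two, by 1.3 kcal/mol.

The difference, the trifluoromethoxy member's reaction energy less the difluoromethyl member's, is itself a reaction energy: that of a formal exchange, the trifluoromethoxy member's reaction run forwards and the difluoromethyl member's run backwards.

Between electronic energy and free energy the shifts in reaction energy are +18.0 kcal/mol for the difluoromethyl member, +17.6 kcal/mol for the trifluoromethoxy member; that takes the difference from -0.9 kcal/mol to -1.3 kcal/mol: a change of 0.4 kcal/mol.

For this class the count runs over 420 pairs, which draw on 327 reactions: the median sizes are 18.2 kcal/mol for the shift of a reaction energy and 0.4 kcal/mol for the change of a difference; in eight pairs out of ten the change stays at 0.8 kcal/mol or less; a lower member can be named in electronic energy in 264 pairs: in free energy the same member is lower in 225, the other in none, and the call is too close in 39; this pair is one of the pairs counted for the class.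

Looking ahead to the next pair of this class, the difference in electronic energy serves as the estimate in free energy, to within 0.8 kcal/mol eight times out of ten; the ranking is kept in 225 of 264 ranked pairs; a difference changes by 0.4 kcal/mol in the median, a reaction energy on its own shifts by 18.2 kcal/mol: at least twice as much; what is measured is the change of the kind of energy, not the error of the harmonic treatment.

Held against that rule, this pair's difference changes by 0.4 kcal/mol, within the rule's 0.8 kcal/mol; the call is too close in electronic energy; in free energy the lower reaction energy belongs to the trifluoromethoxy member.

How often such an estimate holds was counted on some computed cases of the class; for further cases it may hold less often.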